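`Fc1c(F)c(F)c([N:4]=[N+:5]=[N-:8])c(F)c1F.C[C:6]([N+](=O)[O-])=[CH2:3]`

Five atoms make up the ring of the reacting atoms at the saddle point of this step: N4, N5 and N8 from one molecule, C3 and C6 from the other. The labelled reaction is `Fc1c(F)c(F)c([N:4]=[N+:5]=[N-:8])c(F)c1F.C[C:6]([N+](=O)[O-])=[CH2:3]>>C[C@@:6]1([N+](=O)[O-])[N:4](c2c(F)c(F)c(F)c(F)c2F)[N:5]=[N:8][CH2:3]1`. As drawn, from left to right, this step is a 1,3-dipolar cycloaddition of an azide to an alkene.

The azide is pentafluorophenyl azide, `[N-:8]=[N+:5]=[N:4]c1c(F)c(F)c(F)c(F)c1F`. Its chain of three nitrogen atoms runs N4, N5, N8. N4 is the inner end of the chain and is bonded to a carbon of the benzene ring, while N8 is the outer end and is bonded to N5 alone. As drawn, N5 carries a formal positive charge and N8 a formal negative one. The benzene ring bears five fluorine atoms, one on every carbon except the one that holds N4, so two of them stand on the carbons next to that carbon. N5 and N8 carry no substituent.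

The alkene is `[CH2:3]=[C:6](C)[N+](=O)[O-]`. Its double bond joins C6 and C3. C6 bears a methyl group and a nitro group, with the nitrogen of the nitro group bonded directly to C6. C3 is a methylene end and bears two hydrogen atoms.

Two bonds form between the molecules, N4-C6 and N8-C3. The nitrogen that holds the fluorinated ring thus joins the carbon that holds the methyl and nitro groups, and the outer nitrogen joins the methylene end. N4-N5 drops to a single bond, and C6-C3 drops to a single bond. No bond breaks outright.

The product is the triazoline `C[C@:6]1([N+](=O)[O-])[CH2:3][N:8]=[N:5][N:4]1c1c(F)c(F)c(F)c(F)c1F`. Its ring runs N4, N5, N8, C3, C6 and back to N4, and the one double bond of that ring joins N5 and N8. The formal charges of the azide chain are gone from the drawing. C6 now holds four different groups, namely methyl, nitro, N4 and C3, and it is drawn with one configuration. C3 stands as a ring methylene between C6 and N8. The pentafluorophenyl group stays on N4.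

Counted from the complex of the two partners, the energies are electronic, at B3LYP-D3(BJ)/def2-SVP in the gas phase; how far a bond has come is measured by the share made of its change in Wiberg bond order from end to end of the path. 19.1 kcal/mol is the barrier, -16.6 kcal/mol the reaction energy. At the saddle point N4-C6 measures 2.21 Å (bond order 0.27) and N8-C3 measures 1.98 Å (bond order 0.46). The 434 steps of its class, computed alike, have a median of 35% for how far the two forming bonds have come at the saddle point, and eight of ten lie between 26% and 39%; here it is 37% on the mean: this step lies inside that span. Cut in two at their median reaction energy, -21.0 kcal/mol, these steps part so: the more downhill half has its saddle points at a median of 34%, the other half at 37%: in this class the bonds have come less far at the saddle points of the more downhill steps; this step is of the less downhill half. Taken class by class, 87 classes computed alike: the classes' saddle points lie at a median of 27% in the third with the most downhill median reaction energies (-107.9 kcal/mol to -31.5 kcal/mol), 39% in the middle third, 51% in the third at the uphill end (-9.5 kcal/mol to +39.7 kcal/mol); this step's class, at -21.0 kcal/mol, belongs to the middle third; for related steps textbooks know this direction, the more downhill the earlier the saddle point, as the Hammond postulate.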